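`FC(F)(F)[C:6]([CH:4]=[CH2:8])=[O:9].C1C[CH:5]=[CH:7]1`

A trifluoromethyl group sits on the carbonyl carbon C6 of the ketone `[CH2:8]=[CH:4][C:6](=[O:9])C(F)(F)F`. The same carbon carries a vinyl group, whose inner carbon C4 bears one hydrogen and whose terminal carbon C8 bears two. The second molecule, `[CH:5]1=[CH:7]CC1`, is cyclobutene: a ring of four carbons in which C5 and C7 are the alkene carbons, each with one hydrogen and each joined to a ring methylene group. As drawn, the reaction is `FC(F)(F)[C:6]([CH:4]=[CH2:8])=[O:9].C1C[CH:5]=[CH:7]1>>FC(F)(F)[C:6]1=[CH:4][CH2:8][C@@H:7]2CC[C@@H:5]2[O:9]1`. As drawn, from left to right, this step is a hetero-Diels-Alder reaction of a heterodiene with an alkene.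

The heterodiene is the chain of O9, C6, C4 and C8, with O9 and C8 as its ends, and the alkene offers C5 and C7. Two bonds form: C8-C7 joins the methylene end of the heterodiene to one alkene carbon, and O9-C5 joins the oxygen to the other. In the same step, C6-O9 drops to a single bond, C8-C4 drops to a single bond, C7-C5 drops to a single bond, and C4-C6 rises to a double bond. At the saddle point the six atoms C4, C5, C6, C7, C8 and O9 form a ring, and the transition state is endo. The product holds a new six-membered ring containing one oxygen, fused along C7-C5 to the four-membered carbocycle. C5 now bears O9, C7 now bears C8, and both are stereocentres with one hydrogen each. C6 keeps its trifluoromethyl group and now bears the ring oxygen.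

Both barriers are electronic energies in the gas phase, counted from the separated molecules, on geometries from B3LYP-D3(BJ)/def2-SVP. This step's barrier is 8.5 kcal/mol at B3LYP-D3(BJ)/def2-SVP and 15.3 kcal/mol at ωB97M-V/def2-TZVP: it moves by +6.8 kcal/mol. Its class, 153 steps computed alike, has a median of +7.1 kcal/mol for that change, with eight of ten from +6.2 kcal/mol to +8.0 kcal/mol: this step lies inside that span. What to allow for on a next step of this class computed alike: 0.9 kcal/mol around the barrier at B3LYP-D3(BJ)/def2-SVP with the class's median added, as in eight of ten or more of these steps. Tried on this step: 15.6 kcal/mol expected, 15.3 kcal/mol found at ωB97M-V/def2-TZVP: off by 0.3 kcal/mol, inside the allowance.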